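The 4-fluorophenyl member: `CO[C:4]1=[N:1][C@H:5](c2ccc(F)cc2)[CH2:3]1>>CO[C:4](/[N:1]=[CH:5]\c1ccc(F)cc1)=[CH2:3]`

The 4-pyridyl member: `CO[C:4]1=[N:1][C@@H:5](c2ccncc2)[CH2:3]1>>CO[C:4](/[N:1]=[CH:5]\c1ccncc1)=[CH2:3]`

Taken from left to right as drawn, the one reaction is a four-electron ring opening of a 1-azetine and so is the other.

The single change between the two structures is the aryl group: a 4-fluorophenyl group in the 4-fluorophenyl member, a 4-pyridyl group in the 4-pyridyl member. On the left-hand side of each reaction stands an azetine ring that carries a methoxy group. Its ring atoms run from N1 to C4, on to C3, on to C5 and back to N1; the methoxy group is on C4, and C3 is a methylene carbon. On the right-hand side of each reaction that ring is open, and the atoms form a chain from the methylene end C3 through C4 and N1 to C5. The bond changes are the same in both reactions. The C3-C5 bond of the left-hand side is gone. C3-C4 rises to a double bond, N1-C5 rises to a double bond, and C4-N1 drops to a single bond. The aryl group stands on C5 on each side, an atom whose bonds change. Within that group, the difference lies at the ring position opposite the carbon bonded to C5, which holds a carbon bearing fluorine in the 4-fluorophenyl member and a ring nitrogen in the 4-pyridyl member.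

The reaction energies compared are electronic ones, from the single level B3LYP-D3(BJ)/def2-SVP; structures are not part of the comparison: reactants and products are the gas-phase ones in both media; a difference of 1.0 kcal/mol or less is too close to call; above that, the lower reaction energy is the more negative or less positive one; right-hand side less left-hand side, taken between the reactant and the product, each at its lowest located minimum: that is either member's reaction energy. The 4-fluorophenyl member has a reaction energy of 2.0 kcal/mol in the gas phase, the 4-pyridyl member one of 3.6 kcal/mol: a difference of 1.6 kcal/mol, and the 4-fluorophenyl member lies lower. In a conductor-like polarizable continuum model of acetonitrile the 4-fluorophenyl member shows a reaction energy of 2.0 kcal/mol, the 4-pyridyl member one of 4.2 kcal/mol; the difference comes to 2.2 kcal/mol, and the lower value belongs to the 4-fluorophenyl member. Subtracting the 4-fluorophenyl member's reaction energy from the 4-pyridyl member's gives the energy of a formal exchange: the 4-pyridyl member's reaction forwards, the 4-fluorophenyl member's backwards. On going from the gas phase to the conductor-like model of acetonitrile the reaction energy of the 4-fluorophenyl member shifts by 0.0 kcal/mol, the one of the 4-pyridyl member by +0.6 kcal/mol; that takes the difference from +1.6 kcal/mol to +2.2 kcal/mol: a change of 0.6 kcal/mol. In this class, where 313 pairs of 264 reactions are counted, the median sizes are 0.9 kcal/mol for the shift of a reaction energy and 0.4 kcal/mol for the change of a difference; in eight pairs out of ten the change stays at 0.8 kcal/mol or less; a lower member can be named in the gas phase in 232 pairs: in the conductor-like model of acetonitrile the same member is lower in 218, the other in none, and the call is too close in 14; this pair is part of that count. For one more pair from the class, take the difference as it stands in the gas phase and use that value in the conductor-like model of acetonitrile: eight pairs out of ten stay within 0.8 kcal/mol; the lower member stays the lower in 218 of 232 pairs that can be ranked; the 0.4 kcal/mol of a difference compares with 0.9 kcal/mol for a reaction energy on its own: at least double; whether the continuum model is right in itself, these counts do not say. For this pair the rule is off by 0.6 kcal/mol, a miss within the 0.8 kcal/mol that covers eight pairs in ten; and the 4-fluorophenyl member keeps the lower reaction energy from the gas phase to the conductor-like model of acetonitrile.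

How often such an estimate holds was counted on some computed cases of the class; for further cases it may hold less often.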